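`[Rh+2:6]<-1<-2<-3<-4(<-[cH]5[cH]1[cH]4[cH]2[cH-]53)(<-[n:3]1c(-c2[cH:1]cccc2)cc(nc1C)[C@H]1OC2(CCCCC2)OC1)[O:5]C(=[O:4])C>>[Rh+2:6]<-1<-2<-3<-4<-5(<-[O:5]=C([OH:4])C)([c:1]6c(cccc6)-c6cc([C@H]7OC8(CCCCC8)OC7)nc(C)[n:3]56)<-[cH-]5[cH]4[cH]1[cH]3[cH]25`

You asked how steep this step is, and the answer starts at the far end of the structure. Both geometries and energies were obtained with a neural network potential named OrbMol v2. Begin at the cyclohexane ring, which shares one carbon with a five-membered ring holding two oxygens. That ring hangs from a pyrimidine, which carries a methyl group on the carbon between its nitrogens. N3 of the pyrimidine is bonded to Rh6, and the other carbon beside N3 bears a phenyl ring whose C1 holds H1. An arrow in the drawing marks a ligand atom that lends electrons to the metal, and neighbouring carbons with arrows are held side-on as one unit. In the starting complex Rh6 carries cyclopentadienyl and acetate. The acetate reaches Rh6 through O5, and O4 sits on the same carbon. At the start C1 is within reach of Rh6, a contact that is not drawn. As drawn, Rh6-C1 and H1-O4 form, and C1-H1 breaks. What happens here is a metalation of an aromatic carbon by rhodium, with the proton passed to a bound carboxylate.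

The forecaster was given the drawing, the type of step and a note on the start, and no number. It took the metal for a cationic half-sandwich centre whose bare ring left it electrophilic and open, with C1 already held and the C1-H1 bond already polarised. It judged that N3 anchored the ring while the six-membered path through O4 let the hydrogen travel with little strain, the metal pulling electrons from the bond as O4 accepted the proton in a single concerted move. With the start already organised, it called the barrier modest, mostly the cost of turning the aryl ring toward the plane of the chelate and stretching C1-H1, and it gave the ketal and the methyl group little electronic say. On the far side it weighed a strong bond from rhodium to the aryl and a five-membered metallacycle against the lost bond from metal to acetate, with acetic acid held through O5, and it expected only a mild release of energy. It pictured a fairly central saddle point, with the bond from Rh6 to C1 almost formed and H1 shared with O4.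

Now for the calculation. OrbMol v2 approximates ωB97M-V/def2-TZVPD, and a small network trained at that level on like steps corrected its electronic energies. The whole holds one positive charge, with no counterion. The start is the form with one arm of the carboxylate free, and the cost of getting there from the chelate is left out. Values are gas-phase electronic energy, counted from the first minimum. This step has a barrier that comes to 4.5 kcal/mol. One initial conformer stands behind the barrier. The step ends 15.7 kcal/mol below its start, which leaves a return barrier of 20.2 kcal/mol. The guess for the barrier, 9.0 kcal/mol, turned out 4.5 kcal/mol too high, and the guess for end minus start, -4.0 kcal/mol, was 11.7 kcal/mol too high. The electronic energies contain no zero-point energy, and a hydrogen moves in this step.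

Turn next to the geometry. Rh6-C1 is 2.20 Å at the transition state, against 2.50 Å before the step and 2.02 Å after the step. For Rh6-C1 in the transition structure the guess, 2.20 Å, equals what was computed. C1-H1 passes from 1.09 Å before the step to 1.27 Å in the transition state. For C1-H1 at the saddle point the forecast stood at 1.32 Å, 0.05 Å too long. H1-O4 is 1.41 Å at the transition state and 0.98 Å after the step. The angle C1-H1-O4 measures 165° at the saddle. At the saddle point Rh6-O5 reads 2.07 Å; it is 2.02 Å before the step and 2.14 Å after the step. Rh6-N3 runs from 2.09 Å before the step to 2.10 Å at the saddle and to 2.09 Å after the step. The angle O5-Rh6-C1 is 101° at the saddle point. At the saddle point the angle N3-Rh6-C1 is 78°, after the step 79°.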